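In this step, `c1(nc(oc1C)-c1ccccc1)CCOc1ccc(nc1)C[C@]1(CCCO1)[C@@]([O-:8])(OCC(F)(F)F)[NH+:4]1CCCC1.c1cc[nH:7][c:1](=[O:10])c1>>C(COc1cnc(C[C@@]2(OCCC2)[C@@]([OH:8])(OCC(F)(F)F)[N:4]2CCCC2)cc1)c1nc(oc1C)-c1ccccc1.c1[c:1]([OH:10])[n:7]ccc1`, how large is the barrier, and where do H7 and H4 sit at the saddle point?

The forecaster pictured the pyridone as a bridge between two charged sites of the substrate. Let us look at what is drawn. In the substrate O8 carries a formal negative charge, and N4 carries a formal positive charge and bears H4. In the pyridone N7 bears H7, and O10 is doubly bonded to C1. In the products O8 bears the former H7 and O10 bears the former H4. Two bonds form, O8-H7 and H4-O10, and two break, N4-H4 and N7-H7. In kind, the step is a proton relay through 2-pyridone that turns a zwitterionic tetrahedral adduct into the neutral one.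

Now back to the forecaster's reasoning. The forecaster judged the zwitterion to be a high-energy form in the gas phase. Neutralising it should release a great deal of energy, even with the pyridone ending up as its hydroxy tautomer, which the forecaster mistook for the less favourable form, though in the gas phase it is slightly the more stable. The forecaster assumed that the partners would need little reorganisation. The trifluoroethoxy group might temper the basicity of O8 somewhat, but the forecaster reasoned that O8 would remain a strong base. The forecaster concluded that the barrier should be shallow.

To the forecaster the oxyanion was by far the strongest base present. The forecaster argued that the nitrogen-hydrogen bond of the pyridone would be fairly acidic. It expected H7 to sit closer to O8 than to N7 in the transition structure. The forecaster reasoned that the ring would behave like a pyridonate there. It guessed one distance for O8-H7, one for N7-H7 and one figure for the barrier.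

Now to the calculation. A neural network potential named OrbMol v2 yielded energies and coordinates. The zero is the starting minimum, with gas-phase electronic energy; at the start of the path the molecules form one complex.

The energy of the step comes out as a reaction energy of -1.0 kcal/mol, from the first minimum to the last, where the products stay together as one complex. At this level and from this zero, the step releases less energy than the forecaster expected. The height you asked about is a 6.4 kcal/mol barrier. The blind guess of 3.0 kcal/mol for the barrier ended up 3.4 kcal/mol too low. One conformer and arrangement of the partners was followed, and a lower one may exist.

Now for the hydrogens, picture by picture. The reactant structure has N4-H4 measuring 1.05 Å at the reactant end and N7-H7 at 1.04 Å at the start of the path. The product structure has an O8-H7 distance of 1.00 Å at the path's product end and H4-O10 at 1.00 Å at the path's product end.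

Between these two pictures stands the saddle point. For H4, the optimised structure there has an N4-H4 length of 1.13 Å at the transition state and H4-O10 at 1.40 Å at the saddle. The bond orders are of Wiberg's kind, from GFN2-xTB. Around H4 and in the carbonyl group of the pyridone, the transition state carries an N4-H4 bond order of 0.62 at the saddle, an H4-O10 bond order of 0.26 and an O10-C1 bond order of 1.37. Around H7, the same structure carries an O8-H7 bond order of 0.50 and an N7-H7 bond order of 0.36.

That leaves the two distances around H7. On the oxygen side, the calculation finds O8-H7 of length 1.16 Å in the transition structure. The forecast of 1.12 Å for O8-H7 was 0.04 Å too short. On the nitrogen side, the structure shows N7-H7 at 1.36 Å in the transition structure. The forecast of 1.38 Å for N7-H7 proved 0.02 Å too long. The potential stands in for ωB97M-V with def2-TZVPD. To match DFT on steps of this kind, the energy of the saddle point was lowered by three tenths of a kcal/mol. Electronic energies hold no zero-point energy, and a hydrogen moves in this step.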